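I start with what the forecaster had: the structures, the bonds that change, the level and the medium. It had no number of the calculation. I stand in the same spot for now and read the drawing.

The step is `CCO[C@@H:8](C)[CH2:3][O:4][C:7](C)=[O:2]>>CCO[C:8](C)=[CH2:3].C[C:7](=[O:4])[OH:2]`.

As drawn, from left to right, this step is an ester pyrolysis (syn elimination of an acid from a carboxylic or carbonic ester).

I take the left side atom by atom. C8 carries H8, a methyl group, an ethoxy group and C3. C8 is a drawn stereocentre here, and it is none on the right. C3 is a methylene group bound to O4. O4 is the single-bonded oxygen of the ester group. C7 is the ester carbon, and it carries O4, a methyl group and the carbonyl oxygen O2.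

Now the right side. The former H8 sits on O2. C3 and C8 share a double bond. The ethoxy group is drawn unchanged. So the changes are settled by the drawing. H8-O2 forms. H8-C8 breaks. C3-O4 breaks. That is one bond made and two lost. C8-C3 rises to a double bond. O4-C7 rises to a double bond. C7-O2 drops to a single bond. I walk the ring of reacting atoms: H8, C8, C3, O4, C7, O2. Six atoms. Two molecules leave from one.

Now the forecaster's reasoning. The forecaster judged the ethoxy oxygen on C8 to be the decisive feature. The forecaster reasoned that the lone pair of that oxygen would stabilize the new double bond between C8 and C3. It reasoned that positive character developing at C8 would be stabilized by the same oxygen, but that premise is mistaken: in an ester pyrolysis positive character develops at the carbon that loses the ester oxygen, here C3. On the forecaster's premise, the methyl group on C8 should add a little further electron donation. The forecaster concluded that the barrier would be markedly lower than for a simple ester without these groups.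

Then the geometry. The forecaster pictured H8 roughly midway between C8 and O2. It guessed one length for H8-C8 and one for H8-O2 at the saddle point. It expected the whole transition state to look balanced and central.

That is the forecast. I turn to the calculation, and I begin with the height of the climb. What follows is electronic energy at ωB97M-V/def2-TZVP on geometries from B3LYP-D3(BJ)/def2-SVP in the gas phase, with each barrier counted from the minimum at the reactant end of the path, wherever nothing else is named. Level after level on the same structures (the saddle point and the minima on both sides, from B3LYP-D3(BJ)/def2-SVP), the barrier in electronic energy above the minimum at the reactant end of the path in the gas phase reads 51.4 kcal/mol at B3LYP-D3(BJ)/def2-SVP, 59.8 kcal/mol at M06-2X/6-311+G(d,p), 59.9 kcal/mol at M06-2X/def2-TZVP, 56.9 kcal/mol at ωB97X-D/def2-SVP and 56.8 kcal/mol at ωB97M-V/def2-TZVP. The blind forecast of 37.0 kcal/mol for the barrier in electronic energy above the minimum at the reactant end of the path at ωB97M-V/def2-TZVP//B3LYP-D3(BJ)/def2-SVP in the gas phase turned out 19.8 kcal/mol too low.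

The two ends of the path come next. The calculation gives a reaction energy of 7.9 kcal/mol at ωB97M-V/def2-TZVP//B3LYP-D3(BJ)/def2-SVP in the gas phase, in electronic energy, between the minima at the two ends of the path.

Does the surrounding medium move the climb? I check the two extremes on offer. The barrier, counted from the reactant at its lowest located minimum, moves by 0.2 kcal/mol on the way from the gas phase into the SMD (solvation model based on density) continuum model of acetonitrile, at B3LYP-D3(BJ)/def2-SVP, in electronic energy: the two values count as about the same. The barrier, counted from the reactant at its lowest located minimum, moves by 0.3 kcal/mol on the way from the gas phase into the SMD (solvation model based on density) continuum model of toluene, at B3LYP-D3(BJ)/def2-SVP, in electronic energy: the two values count as about the same.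

What about the route itself? The path has a single stage.

I go to the geometry now. Start with the hydrogen and the carbon it leaves. The computed path has H8-C8 measuring 1.10 Å at the reactant end of the path, and the saddle point has H8-C8 measuring 1.31 Å at the transition state. The forecast of 1.35 Å for H8-C8 turned out 0.04 Å too long, which counts as a hit.

Now the oxygen that receives the hydrogen. The path closes with H8-O2 measuring 0.99 Å at the product end of the path, and the saddle point has H8-O2 measuring 1.33 Å at the transition state. The forecast of 1.25 Å for H8-O2 turned out 0.08 Å too short, which counts as a hit.

One more breaking bond remains in the ring. For the ester oxygen and its methylene carbon I read C3-O4 measuring 1.43 Å at the reactant end of the path, and at the saddle point C3-O4 measuring 2.03 Å at the transition state.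

Lengths alone leave me short of a measure that the bonds share. I want bond orders. The charges are IAO charges and the bond orders are of Wiberg's kind, in the IAO basis, at B3LYP-D3(BJ)/def2-SVP. The saddle point carries H8-O2 with a bond order of 0.34 at the transition state, H8-C8 with a bond order of 0.47 and C3-O4 with a bond order of 0.36. Around the ring I also find C8-C3 with a bond order of 1.32, O4-C7 with a bond order of 1.47 and C7-O2 with a bond order of 1.40. For the two bonds that break, the bond order of H8-C8 at the transition state, 0.47, is larger than that of C3-O4, 0.36.

How far has each bond come? H8-O2 stands at 44% of its change in bond order at the transition state. H8-C8 stands at 50% of its change in bond order. C3-O4 stands at 61% of its change in bond order. Over the ring as a whole, the three forming and breaking bonds have made 52% of their change in bond order on average.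

That brings me to the look of the saddle point. The blind forecast that the transition state would be central holds: the transition state is central.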